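`CC/[C:5]([CH3:2])=[CH:3]/[CH:4]=[O:7]>>CC[C:5](=[CH2:2])/[CH:3]=[CH:4]\[OH:7]`

`COC(=O)c1ccc(/[C:5]([CH3:2])=[CH:3]/[CH:4]=[O:7])cc1>>COC(=O)c1ccc([C:5](=[CH2:2])/[CH:3]=[CH:4]\[OH:7])cc1`

Each of the two reactions drawn here, read from left to right, is a [1,5] sigmatropic shift of hydrogen from a methyl group, cis to the carbonyl group, to the oxygen of an enone or enal, giving a dienol.

Same in both: an enal chain in which the aldehyde carbon C4 carries O7 as a double bond and is singly bonded to C3, C3 is double-bonded to C5, and C5 carries the methyl carbon C2, which holds the reacting hydrogen H2. The drawn change is the same in both as well. H2-C2 breaks and H2-O7 forms: one bond lost, one new bond. Along the chain, C2-C5 rises to a double bond, C5-C3 drops to a single bond, C3-C4 rises to a double bond, and C4-O7 drops to a single bond.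

The difference is the other substituent on C5. The ethyl member has an ethyl group there. The 4-(methoxycarbonyl)phenyl member has a benzene ring there, joined to C5 through one ring carbon, with a methyl ester on the ring carbon opposite. The changed group therefore sits directly on a reacting atom: C5 keeps its three neighbours, and two of its bonds change order. The atoms of the group itself carry no labels, and the group is drawn the same on both sides of each arrow.

Each product is a dienol. O7 is now a hydroxyl oxygen on C4, C3-C4 is the double bond next to it, and C2 is a methylene end on C5, which still carries the ethyl group in one product and the substituted ring in the other.

No lower barrier is named where the two lie within 1.0 kcal/mol; every barrier below is computed at B3LYP-D3(BJ)/def2-SVP in the gas phase; the zero of both barriers is the reactant at its lowest located minimum; no structure is optimised anew for the other kind of energy: geometries and harmonic frequencies are those of B3LYP-D3(BJ)/def2-SVP; the zero-point-corrected energy is the electronic energy plus the zero-point energy of the harmonic vibrations.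

For the ethyl member the barrier in electronic energy is 27.8 kcal/mol, for the 4-(methoxycarbonyl)phenyl member it is 26.4 kcal/mol; the 4-(methoxycarbonyl)phenyl member's is the lower by 1.4 kcal/mol.

In the zero-point-corrected energy one finds a barrier of 25.3 kcal/mol for the ethyl member and of 23.9 kcal/mol for the 4-(methoxycarbonyl)phenyl member; between the two lies a gap of 1.4 kcal/mol, the 4-(methoxycarbonyl)phenyl member being the lower.

From electronic energy to the zero-point-corrected energy the ethyl member's barrier moves by -2.5 kcal/mol and the 4-(methoxycarbonyl)phenyl member's by -2.5 kcal/mol; the gap, the 4-(methoxycarbonyl)phenyl member's barrier less the ethyl member's, stays at -1.4 kcal/mol: unchanged to the tenth.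

Across 75 counted pairs of 67 reactions in this class, the sizes of the moves have these medians: 2.6 kcal/mol for a barrier, 0.1 kcal/mol for a gap; for eight of ten gaps the move is 0.1 kcal/mol or less; counted over the 28 pairs whose gap is called in electronic energy: the same order in the zero-point-corrected energy in 27, the other order in none, too close to call in 1; this pair is one of those counted.

For a further pair of this class, the gap in electronic energy carries over to the zero-point-corrected energy as it is, within 0.1 kcal/mol in eight cases of ten; against a gap's 0.1 kcal/mol, a barrier's own median move is 2.6 kcal/mol: twice as much or more; these numbers are on the change of the kind of energy alone, not on how true the harmonic treatment is.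

The gap of this pair moves by 0.0 kcal/mol, which lies within the 0.1 kcal/mol that covers eight cases of ten; and the order stands: the lower barrier is the 4-(methoxycarbonyl)phenyl member's in electronic energy and in the zero-point-corrected energy.

How often such an estimate holds was counted on some computed cases of the class; for further cases it may hold less often.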